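Across `CO[C:3](/[CH:8]=[N:7]/C)=[N+:1]=[N-:9]>>CO[c:3]1[cH:8][n:7](C)[n:9][n:1]1`, the one bond to be made is N7-N9 and none has to be broken outright, while three further bonds, C8-C3, N7-C8 and C3-N1, change their order, with the ring taken in its Kekulé form. As drawn, from left to right, this step is a ring closure of an alpha-diazoimine to a 1,2,3-triazole. The reactant `C/[N:7]=[CH:8]/[C:3](=[N+:1]=[N-:9])OC` is an open chain with no ring in it. Its carbon C3 has three neighbours: the oxygen of a methoxy group, the diazo nitrogen N1, and the imine carbon C8. The diazo unit runs from C3 through N1 to N9, with N1-N9 drawn as a double bond, a formal positive charge on N1 and a formal negative charge on N9, the outer end of the unit. C8 carries one hydrogen and is joined to C3 by a single bond as drawn and to N7 by a double bond. N7 carries a methyl group. Read along the backbone, the five atoms N9, N1, C3, C8 and N7 form an unbroken chain with N9 at one end and N7 at the other, and these two end atoms are the pair that has to be joined. N7-N9 closes the chain. C8-C3 gains double-bond character, and N7-C8 and C3-N1 each drop to a single bond. The product `CO[c:3]1[cH:8][n:7](C)[n:9][n:1]1` is a five-membered ring of three nitrogens and two carbons, free of formal charges, in which N7 bears the methyl group and now also has N9 as a neighbour, C3 bears the methoxy group and C8 bears the hydrogen. Electronic energies in the gas phase, barriers from the reactant at its lowest located minimum; both levels on geometries from B3LYP-D3(BJ)/def2-SVP. -0.5 kcal/mol: by so much this step's barrier moves from B3LYP/def2-SVP, 6.5 kcal/mol, to B3LYP-D3(BJ)/def2-SVP, 6.0 kcal/mol. Its class, 64 steps computed alike, has a median of -0.6 kcal/mol for that change, with eight of ten from -1.0 kcal/mol to +0.2 kcal/mol: this step lies inside that span. The barrier at B3LYP/def2-SVP with the class's median added came within 0.8 kcal/mol of the barrier at B3LYP-D3(BJ)/def2-SVP in eight of ten or more of these steps: allow for as much on a next step of the class. This step's own sum, 5.9 kcal/mol, misses its barrier at B3LYP-D3(BJ)/def2-SVP by 0.1 kcal/mol: within the allowance.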